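`C=C[C:6]#[N+:4][O-:7].COC(=O)C1=CC(=O)[CH:9]=[CH:8]C1=O`

Two bonds have to be made, C6-C8 and O7-C9. Two others change as drawn: the triple bond C6-N4 drops to a double bond, and the double bond C8-C9 drops to a single bond. As drawn, from left to right, this step is a 1,3-dipolar cycloaddition of a nitrile oxide to an alkene.

Start with the partners as a synthetic chemist would. In `C=C[C:6]#[N+:4][O-:7]`, a vinyl group stands on C6, and N4 links C6 to O7, with a formal plus charge on N4 and a formal minus charge on O7. The other partner, `COC(=O)C1=CC(=O)[CH:9]=[CH:8]C1=O`, is a six-membered ring with two ketone carbonyls, two ring double bonds and a methyl ester. C8-C9 is the ring double bond that reacts. The other ring double bond bears the ester group and stays in place, and the vinyl group stays as well. C8 is bonded to the ketone carbonyl next to the ester-bearing carbon, and C9 is bonded to the other ketone carbonyl. At the saddle point, C6, N4, O7, C9 and C8 form a ring of five atoms.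

That saddle point and the minima on both sides were optimised at B3LYP-D3(BJ)/def2-SVP. Every other level here is a single point on those geometries. For anyone planning this reaction, the questions are plain. How high is the barrier? How much does that number depend on the level? What happens to the reaction energy from one level to another? The level is B3LYP-D3(BJ)/def2-SVP in the gas phase and the energies are given in electronic energy, unless something else is named; a barrier is counted from the separated molecules.

Take the two changes of basis set on the same functional to begin with. Going from B3LYP-D3(BJ)/def2-SVP to B3LYP-D3(BJ)/6-31G(d)//B3LYP-D3(BJ)/def2-SVP, in electronic energy in the gas phase, lowers the barrier, counted from the separated molecules, by 1.2 kcal/mol. The next basis set gives a different result: going from B3LYP-D3(BJ)/def2-SVP to B3LYP-D3(BJ)/def2-TZVP//B3LYP-D3(BJ)/def2-SVP, in electronic energy in the gas phase, raises the barrier, counted from the separated molecules, by 3.6 kcal/mol. Now change the functional as well. Going from B3LYP-D3(BJ)/def2-SVP to M06-2X/6-31G(d)//B3LYP-D3(BJ)/def2-SVP, in electronic energy in the gas phase, raises the barrier, counted from the separated molecules, by 4.2 kcal/mol. The remaining level completes the set: going from B3LYP-D3(BJ)/def2-SVP to PBE0-D3(BJ)/def2-TZVP//B3LYP-D3(BJ)/def2-SVP, in electronic energy in the gas phase, raises the barrier, counted from the separated molecules, by 2.8 kcal/mol.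

With the shifts in hand, here are the barriers themselves. The barrier in electronic energy above the separated molecules in the gas phase, always with the saddle point and the minima on both sides as optimised at B3LYP-D3(BJ)/def2-SVP, comes to 3.3 kcal/mol at B3LYP-D3(BJ)/def2-SVP, 2.2 kcal/mol at B3LYP-D3(BJ)/6-31G(d), 7.0 kcal/mol at B3LYP-D3(BJ)/def2-TZVP, 7.5 kcal/mol at M06-2X/6-31G(d) and 6.1 kcal/mol at PBE0-D3(BJ)/def2-TZVP.

Now compare the two sides of the step, product against starting materials. The calculation places the step at a reaction energy of -36.5 kcal/mol in electronic energy between the separate, relaxed molecules of the two sides at B3LYP-D3(BJ)/def2-SVP in the gas phase. Keeping the same order, next comes a reaction energy of -39.5 kcal/mol in electronic energy between the separate, relaxed molecules of the two sides at B3LYP-D3(BJ)/6-31G(d)//B3LYP-D3(BJ)/def2-SVP in the gas phase. After that stands a reaction energy of -31.8 kcal/mol in electronic energy between the separate, relaxed molecules of the two sides at B3LYP-D3(BJ)/def2-TZVP//B3LYP-D3(BJ)/def2-SVP in the gas phase. The fourth value is a reaction energy of -45.5 kcal/mol in electronic energy between the separate, relaxed molecules of the two sides at M06-2X/6-31G(d)//B3LYP-D3(BJ)/def2-SVP in the gas phase. The final value is a reaction energy of -40.0 kcal/mol in electronic energy between the separate, relaxed molecules of the two sides at PBE0-D3(BJ)/def2-TZVP//B3LYP-D3(BJ)/def2-SVP in the gas phase.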